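`C/N=[N:2]/[NH:3]/[C:8](N)=N/O`

Two bonds are on our board: C8-N2 forms and N3-C8 breaks, in the reaction `C/N=[N:2]/[NH:3]/[C:8](N)=N/O>>[H]/[O+]=N/[C:8](=[NH2+])[N:2]([N-]C)[NH-:3]`. Let us take the left side slowly. A methyl group stands on a nitrogen that is doubly bonded to N2. N2 is singly bonded to N3, and N3 carries one hydrogen and is joined to C8. C8 holds an amino group and a double bond to a nitrogen that bears a hydroxyl group.

Now the right side. C8 is bonded to N2, and N3 is attached to N2 alone, with one hydrogen and a negative charge. N2 has three neighbours: C8, N3 and the nitrogen with the methyl group, which is now singly bonded to N2 and also carries a negative charge. The nitrogen of the amino group is doubly bonded to C8 and has a positive charge. The nitrogen that was doubly bonded to C8 is now doubly bonded to the oxygen, and that oxygen keeps its hydrogen and carries a positive charge. The left side has no formal charges; the right side has four, two positive and two negative. N2 and N3 stay joined on both sides, and the atom C8 moves from one of these nitrogens to the other.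

So we have some questions for the path. Where along it does the transition state lie? How high is the barrier? Do the two bonds change together or one after the other?

We need our conventions on the board now: the level is B3LYP-D3(BJ)/def2-SVP in the gas phase and the energies are given in electronic energy, unless something else is named; a barrier is counted from the minimum at the reactant end of the path. For the bonds, by bond order is meant the Wiberg bond order in the IAO basis.

Let us put our eye on C8 and on the two nitrogens N2 and N3. At 26% of the stretch of the path in which the bonds change the electronic energy at B3LYP-D3(BJ)/def2-SVP in the gas phase is 36.2 kcal/mol above the minimum at the reactant end of the path, with C8-N2 at 2.01 Å (bond order 0.06), N3-C8 at 1.45 Å (0.97).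

Next we look for the top of the profile, and we ask how the path gets there. Does it stop anywhere on the way? The path runs in one stage. Where, then, is the top? The transition state comes at 72% of the stretch of the path in which the bonds change, and judged by how far the bond changes have come, the transition state is late.

How high is this top? In the calculation, the saddle point carries a barrier of 75.0 kcal/mol in electronic energy above the minimum at the reactant end of the path at B3LYP-D3(BJ)/def2-SVP in the gas phase. Beside it we write a barrier of 76.5 kcal/mol in electronic energy above the minimum at the reactant end of the path at ωB97M-V/def2-TZVP//B3LYP-D3(BJ)/def2-SVP in the gas phase.

Now we turn to the pair of bonds at the saddle point and compare them. C8-N2 is further along than N3-C8 at the transition state. Each bond also has its own mark on the path: C8-N2 reaches half of its change at 58% of the stretch of the path in which the bonds change, and N3-C8 reaches half of its change at 70% of that stretch.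

We step over the top now and stop once more at the other side of the saddle point. Again we look at C8 and the two nitrogens. At 76% of the stretch of the path in which the bonds change the electronic energy at B3LYP-D3(BJ)/def2-SVP in the gas phase is 74.5 kcal/mol above the minimum at the reactant end of the path, with C8-N2 at 1.54 Å (bond order 0.72), N3-C8 at 1.77 Å (0.43).

At 76% of that stretch the path is not yet at its end: the energy there lies 44.7 kcal/mol above the minimum at the product end of the path. The calculation gives a reaction energy of 29.8 kcal/mol in electronic energy between the minima at the two ends of the path at B3LYP-D3(BJ)/def2-SVP in the gas phase.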